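On the reacting atoms of `C[C@H:3]1[CH:6]=[C:8](C=O)[CH2:9][C:1](=O)[O:2]1`, as drawn: C3 carries a methyl group and one hydrogen, and it is the stereocentre of the molecule. C6, its neighbour, carries one hydrogen and nothing else. C8 carries the formyl group. C9 is a methylene carbon with its two hydrogens and no other group. C1 is a carbonyl carbon, with a doubly bonded oxygen outside the ring and O2 as its second oxygen.

Now the skeleton. The molecule is a six-membered ring of five carbons and one oxygen, a cyclic ester. Going round it: O2, C1, C9, C8, C6, C3, and back to O2. The C8-C6 bond is drawn double, so the formyl group sits directly on the ring's alkene, and C3 with its methyl group is the allylic carbon joined to the ring oxygen.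

What happens: the ring is cut in two places in one step, as C9-C1 breaks and C3-O2 breaks. Nothing forms between atoms that were unbonded; the rest is a change of bond order. The piece cut out is C1 with its two oxygens, and there O2-C1 rises to a double bond, giving carbon dioxide, `O=C=O`. Among the four labelled carbons that remain, C9-C8 rises to a double bond, C6-C3 rises to a double bond, and C8-C6 drops to a single bond.

That leaves the open-chain diene `[CH2:9]=[C:8](C=O)/[CH:6]=[CH:3]/C`. C9 is now its bare methylene end. C8 is an inner diene carbon and still carries the formyl group, with that group's own bonds as drawn. C6 is the other inner carbon, with its hydrogen. C3 is the far end, with its methyl group and hydrogen; it is a double-bond carbon now, the stereocentre is gone, and the new double bond is drawn (E).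

As drawn, this reaction is a retro-hetero-Diels-Alder loss of carbon dioxide from a 3,6-dihydro-2-pyranone to a diene; a card of that class is counted over 53 such reactions that we have computed ourselves, each with a path that joins its two ends; all of them are computed here along the path that forms the new stereogenic double bond in the (E) form, and start from a 3,6-dihydro-2-pyranone with groups at position 6 and on the double bond. At ωB97M-V/def2-TZVP//B3LYP-D3(BJ)/def2-SVP in the gas phase, all energies are electronic; a barrier counts from the minimum at the reactant end of the path. From 36.3 kcal/mol to 50.2 kcal/mol run the middle eight tenths of the card's barriers; the median of all is 40.6 kcal/mol. How far such an estimate carries, the members show: left out in turn and given the median of the others, they are missed by 4.9 kcal/mol on the mean; for 21% of them the estimate lies within two kcal/mol. This reaction's own estimate, made without it, is 40.5 kcal/mol. Computed for this reaction itself, the barrier is 42.3 kcal/mol. This barrier lies inside the span in which eight of ten of the card's barriers lie. The estimate missed by 1.8 kcal/mol, too low; that is smaller than the card's mean error of 4.9 kcal/mol. At the saddle point, for C9-C1 the card's middle eight tenths run from 1.69 Å to 1.81 Å, the card's estimate is 1.74 Å, the calculated length 1.75 Å; for C3-O2 the card's middle eight tenths run from 2.20 Å to 2.26 Å, the card's estimate is 2.24 Å, the calculated length 2.20 Å. Judged by how far the bond changes have come, the transition state is central.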